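The frontier orbitals open the question of what meets what in this reaction: `C1C[C:7](=[O+:5][O-:6])C1.CC(=O)C1([SH:4])CC1>>CC(=O)C1([S:4][C:7]2([O:5][OH:6])CCC2)CC1`. Partner A is `[O-:6][O+:5]=[C:7]1CCC1`, which bears O5, O6 and C7, and partner B is `CC(=O)C1([SH:4])CC1`, which bears H4 and S4. Partner A has the HOMO of partner A at -6.0 eV at B3LYP-D3(BJ)/def2-SVP and the LUMO of partner A at -1.9 eV at B3LYP-D3(BJ)/def2-SVP. Partner B has the HOMO of partner B at -6.5 eV at B3LYP-D3(BJ)/def2-SVP and the LUMO of partner B at -0.7 eV at B3LYP-D3(BJ)/def2-SVP. Which filled orbital lies nearer to the empty orbital of the other molecule? The gap from the HOMO of partner A to the LUMO of partner B at B3LYP-D3(BJ)/def2-SVP, 5.4 eV, is larger than the gap from the HOMO of partner B to the LUMO of partner A at B3LYP-D3(BJ)/def2-SVP, 4.6 eV.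

As drawn, from left to right, this step is an addition of the S-H bond of a single thiol molecule across a carbonyl oxide, computed in the gas phase.

Which bonds have to change? C7 holds a double bond to O5, which carries the formal plus charge, and O6, bonded to O5, carries the formal minus charge. H4 sits on S4. Two bonds form, C7-S4 and O6-H4, and one breaks, S4-H4. C7-O5 drops to a single bond.

What stands around this centre? Partner A is a four-membered carbon ring with no further group. Partner B is a three-membered carbon ring, and one of its ring carbons bears both the thiol group and an acetyl group.

What does the saddle point look like? The optimised structure has C7-S4 at 2.72 Å and O6-H4 at 1.51 Å and S4-H4 at 1.47 Å at the transition state. The ends of the path give the reference: it starts with S4-H4 at 1.38 Å at the reactant end of the path and finishes with C7-S4 at 1.85 Å at the product end of the path and O6-H4 at 0.98 Å.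

Charges are IAO charges and bond orders are Wiberg bond orders in the IAO basis, at B3LYP-D3(BJ)/def2-SVP. How far has each bond come in these terms? The bond order of C7-S4 at the transition state, 0.21, and that of O6-H4, 0.24, are about the same, and the breaking bond shows a bond order of 0.72 for S4-H4 at the transition state. As shares of the whole change, C7-S4 has covered 22% of the way to its product bond order; O6-H4 has covered 21% of the way to its product bond order; S4-H4 has covered 20% of the way to its product bond order.

Where does this put the saddle point between the two ends of the path? The three forming and breaking bonds have made 21% of their change in bond order on average, and the transition state is early.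

Do the changes run as one event, or does the path break into parts? Along the path the bonds change in one stage, and the step has a synchronicity of 0.97 at the transition state.

And the hydrogen, does it leave S4 in time with its arrival at O6? Along the path O6-H4 and S4-H4 change together, and at the transition state, O6-H4 and S4-H4 are about equally far along.

Both molecules have to be bent into this shape, and that brings energies into the account. Unless something else is named, an energy here is an electronic energy with zero-point energy at ωB97X-D/def2-SVP on geometries from B3LYP-D3(BJ)/def2-SVP in the gas phase and a barrier is counted from the separated molecules.

What does the bending cost each partner? The electronic distortion energy of partner A at B3LYP-D3(BJ)/def2-SVP in the gas phase, 5.9 kcal/mol, is larger than that of partner B, 4.6 kcal/mol. And what comes back from their contact? The calculation finds an electronic interaction energy of -22.6 kcal/mol between the two distorted partners at the transition state at B3LYP-D3(BJ)/def2-SVP in the gas phase.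

How high is the step as a whole? The saddle point comes with a barrier that comes to -7.9 kcal/mol above the separated molecules, in electronic energy with zero-point energy at ωB97X-D/def2-SVP//B3LYP-D3(BJ)/def2-SVP in the gas phase. The same saddle point has a barrier that comes to 7.1 kcal/mol above the complex of the two partners, in electronic energy with zero-point energy at ωB97X-D/def2-SVP//B3LYP-D3(BJ)/def2-SVP in the gas phase. The minus sign means that the saddle point lies below the separated molecules, which first bind to a complex 15.0 kcal/mol below them. One caution: in a basis of this size each partner borrows the other's basis functions once the two are close, which lowers the complex and the transition state by a few kcal/mol against the separated molecules (basis-set superposition).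

Where does the step end? Its product, `CC(=O)C1([S:4][C:7]2([O:5][OH:6])CCC2)CC1`, carries the new hydroperoxide group on C7, and the step comes out with a reaction energy that comes to -47.8 kcal/mol between the separate, relaxed molecules of the two sides, in electronic energy with zero-point energy at ωB97X-D/def2-SVP//B3LYP-D3(BJ)/def2-SVP in the gas phase.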